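3-furyl member: `C[C:2](=[O:9])[N:3](C)[Si:6](C)(C)c1ccoc1>>C/[C:2]([O:9][Si:6](C)(C)c1ccoc1)=[N:3]\C`

Difluoromethyl member: `C[C:2](=[O:9])[N:3](C)[Si:6](C)(C)C(F)F>>C/[C:2]([O:9][Si:6](C)(C)C(F)F)=[N:3]\C`

Taken from left to right as drawn, the one reaction is a 1,3-shift of a silyl group from nitrogen to oxygen and so is the other.

Common to the 3-furyl member and the difluoromethyl member: the four atoms whose bonds change, C2, N3, O9 and Si6, and the methyl groups around them. Each left-hand side is an amide with silicon on its nitrogen. C2 carries a methyl group, a double bond to O9 and a single bond to N3, while N3 carries a methyl group and Si6. Each right-hand side has silicon on oxygen instead: O9 bridges C2 and Si6, and N3 is left with its methyl group and C2. Note the bond changes once for both members. Si6-O9 is the new bond on the right, and Si6-N3 is gone. N3-C2 rises to a double bond, and C2-O9 drops to a single bond. The one group changed is the group on Si6. In the 3-furyl member it is a five-membered ring with one ring oxygen, bonded to Si6 through a ring carbon. In the difluoromethyl member it is a carbon with two fluorines and one hydrogen, bonded to Si6 through that carbon. On both sides of both reactions, this group stands directly on Si6, an atom whose bonds change.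

Structures are not part of the comparison: reactants and products are those of B3LYP-D3(BJ)/def2-SVP, and so are the harmonic frequencies; neither the level nor the medium changes: each number is a reaction energy at B3LYP-D3(BJ)/def2-SVP in the gas phase; for both members the reaction energy is taken between the reactant and the product, each at its lowest located minimum, right-hand side less left-hand side; lower means further towards the negative; at 1.0 kcal/mol or less apart, two reaction energies are too close to call; a molecule's zero-point-corrected energy takes in, beside the electronic energy, the energy that its harmonic vibrations keep at absolute zero.

In electronic energy the reaction energy of the 3-furyl member is 4.6 kcal/mol and that of the difluoromethyl member 6.2 kcal/mol; the 3-furyl member's reaction energy is the lower of the two, by 1.6 kcal/mol.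

Taken in the zero-point-corrected energy, the reaction energy is 4.0 kcal/mol in the 3-furyl member's case and 5.5 kcal/mol in the difluoromethyl member's: the 3-furyl member is lower in reaction energy by 1.5 kcal/mol.

The difluoromethyl member's reaction energy less the 3-furyl member's equals the energy of an exchange on paper, in which the difluoromethyl member's reaction runs forwards and the 3-furyl member's backwards.

As the kind of energy changes, the 3-furyl member's reaction energy shifts by -0.6 kcal/mol, the difluoromethyl member's by -0.7 kcal/mol; with its sign, the difference is +1.6 kcal/mol before and +1.5 kcal/mol after the change, 0.1 kcal/mol apart.

In this class, where 216 pairs of 160 reactions are counted, the median sizes are 0.4 kcal/mol for the shift of a reaction energy and 0.2 kcal/mol for the change of a difference; in eight pairs out of ten the change stays at 0.3 kcal/mol or less; 95 pairs can be ranked in electronic energy, and in the zero-point-corrected energy the ranking is unchanged in 87, reversed in none and lost, as too close, in 8; this pair is part of that count.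

If the pair is a new one of this class, the difference in electronic energy is kept as the estimate in the zero-point-corrected energy, with 0.3 kcal/mol either way covering eight cases out of ten; the lower member stays the lower in 87 of 95 pairs that can be ranked; single reaction energies are shifted at least twice as much, 0.4 kcal/mol against 0.2 kcal/mol in the median; what is measured is the change of the kind of energy, not the error of the harmonic treatment.

The rule, applied to this pair, misses by 0.1 kcal/mol, within the 0.3 kcal/mol allowed; in electronic energy as in the zero-point-corrected energy, the lower reaction energy belongs to the 3-furyl member.

How often such an estimate holds was counted on some computed cases of the class; for further cases it may hold less often.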